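How high is the barrier in these two biaryls? We turn to the drawing and put up compound P, `[F:5][c:2]1[c:6]([cH:7]c2n(cc(C(=O)O)c(=O)c2c1)C1CC1)-[c:1]1[cH:8]cc(n[c:4]1C)C`, and beside it compound Q, `CN(C[C@H]1[NH:15]CCC1)C([C@@H]1c2c(N=CN1c1cc(cc(c1)Cl)C)c[c:17]([c:11]([cH:13]2)-[c:18]1[c:10](ccc([cH:16]1)C(=O)[NH2:12])F)[CH3:14])=O`. Both energies and geometries stem from OrbMol v2, which is a neural network potential. In compound P we read a pyridine ring bearing two methyl groups, joined through C1 to C6 of the benzene ring of a quinolone, which carries a carboxylic acid and a cyclopropyl group on its nitrogen. In compound Q we read a benzene ring with an amide, joined through C18 to C11 of a benzene ring fused to a six-membered ring holding two nitrogens; a side chain from that ring ends in a pyrrolidine. In each the step is the passage of two linked aromatic rings through a common plane. We write the neighbours of each axis on the board. Around C6-C1 of compound P, C4 bears a methyl group, C8 bears a hydrogen, C2 bears a fluorine and C7 bears a hydrogen. Around C11-C18 of compound Q, C17 bears a methyl group, C13 bears a hydrogen, C10 bears a fluorine and C16 bears a hydrogen. The ring under the methyl group differs: a pyridine in compound P, with C4 bonded to the ring nitrogen, and a benzene in compound Q. These molecules differ in more than the groups beside the axis. Now we walk compound P over the top. In the flat form of compound P C2 lines up with C8, and C7 with C4. At the saddle point the twist of one ring against the other of compound P comes to 0°; it is about 55° in the first minimum and about 55° in the second minimum. On the edge where C2 of compound P faces C8, the closest contact at the saddle point is F5···H8 at 1.93 Å. We give compound Q the same walk. At the saddle point C17 of compound Q faces C16 and C13 faces C10. At the saddle point the angle between the two ring planes of compound Q comes to 3°; it is about 55° in the first minimum and about 60° in the second minimum. Where C17 of compound Q passes C16, the nearest approach is H14···H16 at 1.91 Å. The distance H12···N15 of compound Q goes from 2.1 Å in the first minimum to 7.4 Å in the transition state and to 8.5 Å in the second minimum. H12 sits on the amide nitrogen, on the C18 side, and N15 sits in the pyrrolidine ring, on the C11 side. Energies are gas-phase electronic energy, measured from the first minimum. On this scale we read a saddle point 9.9 kcal/mol above the start for compound P and a barrier of 16.6 kcal/mol for compound Q. A single starting conformer stands behind each barrier. End minus start of compound P comes to 0.3 kcal/mol, and the two count as level. The step of compound Q ends 6.1 kcal/mol above its start. Each molecule has one computed transition state here, and more may exist. We keep the origin of these numbers in view as we write them down. The potential imitates ωB97M-V in def2-TZVPD. Now we set the two barriers side by side on the board. From compound P to compound Q the barrier goes up by 6.7 kcal/mol.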